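What happens between this azide and this alkyne, and how high is the barrier?

Let us begin with the groups on and next to the reacting atoms, as the drawing gives them: `N#CC[N:4]=[N+:2]=[N-:8].COC[C:3]#[CH:6]>>COC[c:3]1[n:8][n:2][n:4](CC#N)[cH:6]1`. The step drawn here, read from left to right, is a 1,3-dipolar cycloaddition of an azide to an alkyne.

Take the azide. Its chain of three nitrogens runs N4, N2, N8. N4, at the inner end, is bonded to a methylene, and that methylene carries a cyano group. N2, in the middle, bears a formal plus charge and is double-bonded to both neighbours. N8, at the outer end, bears a formal minus charge and has no substituent.

Now the alkyne. Its triple bond joins C3 and C6. C3 is the inner carbon: it carries a methylene, and that methylene is bonded to the oxygen of a methoxy group. C6 is the end of the alkyne and carries one hydrogen.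

Each molecule brings two atoms to the new bonds: N4 and N8 from the azide, C3 and C6 from the alkyne. The labels tell which end meets which. Two bonds form. N4-C6 joins the nitrogen with the cyanomethyl group to the carbon with the hydrogen. N8-C3 joins the outer nitrogen to the carbon with the methoxymethyl group. No bond breaks. N2 receives no new bond and keeps its place between N4 and N8. N4-N2 and N2-N8 are drawn as double bonds in the azide and as ring bonds in the product. C6-C3 is drawn as a triple bond in the alkyne and as a ring bond in the product.

What is new in the product is a five-membered ring of three nitrogens and two carbons, drawn with no formal charges. On this ring C3 bears the methoxymethyl group, C6 its hydrogen and N4 the cyanomethyl group, while N2 and N8 bear no substituent.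

In this class two molecules meet at the saddle point; level, geometries and harmonic frequencies: B3LYP-D3(BJ)/def2-SVP; ideal gases, 298.15 K, 1 atm each; barriers count from the separated molecules. Added here are the changes in zero-point energy and thermal enthalpy and the entropy term, which is minus the temperature times the change in entropy. In electronic energy 12.0 kcal/mol, in free energy 24.3 kcal/mol: this reaction's correction comes to +12.3 kcal/mol. By itself the entropy term is +11.9 kcal/mol: two molecules that moved freely are one unit at the saddle point, and that motion is now vibration. In the 132 reactions counted for this class the median correction is +12.4 kcal/mol, four in five from +11.5 kcal/mol to +14.1 kcal/mol; here it lies inside that range. Among these reactions a correction of +12.4 kcal/mol brought the electronic barrier to the one in free energy, within a margin of 1.7 kcal/mol, in at least four cases in five. This reaction's own sum, 24.4 kcal/mol, misses the computed 24.3 kcal/mol by 0.1 kcal/mol: inside the margin.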